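The groups at the reacting atoms can be read off the drawn reaction `C[N+:1](C)([CH2:8][CH3:3])[CH-:2]C1CCC1>>[CH2:3]=[CH2:8].C[N:1](C)[CH2:2]C1CCC1`. On the left stands one molecule, an ammonium ylide. Its nitrogen, N1, carries a formal positive charge and bears two methyl groups, an ethyl group and the carbon C2. C2 is directly bonded to N1, carries a formal negative charge, and bears one hydrogen and a cyclobutyl group. In the ethyl group, C8 is the methylene carbon bonded to N1 and C3 is the terminal methyl carbon, with H3 as one of its three hydrogens. The reacting atoms make up the chain C2, N1, C8, C3, H3, and the two ends of this chain are C2 and H3. On the right stand two molecules, an alkene and a tertiary amine. The step drawn here, read from left to right, is an alpha',beta elimination of a free ammonium ylide over five centres, the ylide carbon taking the beta hydrogen, giving an alkene and a tertiary amine. Two drawn bonds break and one forms. The H3-C3 bond breaks, the C8-N1 bond breaks, and the new H3-C2 bond forms. C3-C8 rises to a double bond, and C3 and C8 each bear two hydrogens in the alkene. In the amine, N1 is neutral and C2 is a neutral methylene carbon between N1 and the cyclobutyl group. In this class one molecule passes through the saddle point; its barriers here are measured from the reactant at its lowest located minimum, at B3LYP-D3(BJ)/def2-SVP, on that level's own geometries and harmonic frequencies, the gas ideal at 1 atm, 298.15 K. To the electronic barrier are added the changes in zero-point energy and thermal enthalpy and the entropy term, which is minus the temperature times the change in entropy. A barrier of 3.4 kcal/mol in free energy stands beside this step's electronic barrier of 5.5 kcal/mol: the correction is -2.1 kcal/mol. A lone molecule gives up neither its translation nor much of its rotation on the way up, so the entropy term stays small: -0.3 kcal/mol. -2.9 kcal/mol is the median correction over 35 of the class's steps, and -4.2 kcal/mol to -1.5 kcal/mol holds four in five of them; the step told here lies inside that range. Taking 2.9 kcal/mol off the electronic barrier of each of these steps gave the one in free energy to within 1.4 kcal/mol in at least four cases in five: the margin to keep. What the median correction gives here, 2.6 kcal/mol, misses the computed 3.4 kcal/mol by 0.8 kcal/mol: inside the margin.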